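The two ketenes, `O=[C:2]=[CH:5]Cl` and `O=[C:2]=[CH:5]F`, each carry one halogen, chlorine or fluorine, on C5 alongside one hydrogen. Both meet the same aldehyde, `[O:9]=[CH:7]c1cccs1`, whose carbonyl carbon C7 bears a thiophene ring. Two bonds form, C5-C7 and C2-O9. Each product, `O=C1O[C@@H](c2cccs2)[C@@H]1Cl` for the chloro member and `O=C1O[C@H](c2cccs2)[C@H]1F` for the fluoro member, is a four-membered ring. The one change between the two reactions is the halogen, and it stands directly on an atom that gains a bond.

The forecaster pictured O9 reaching C2 ahead of C5-C7 and negative charge gathering on C5. Chlorine should stabilise such a carbanion-like centre through its polarisability and its diffuse lone pairs. The compact lone pairs of fluorine should repel the charge at C5. Chlorine should also lower the empty orbital at C2 and make that carbon a better acceptor for O9. The forecaster concluded that the chloro member would have the lower barrier, and it guessed at the size of the gap.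

Unless something else is named, an energy here is an electronic energy at ωB97M-V/def2-TZVP on geometries from B3LYP-D3(BJ)/def2-SVP in the gas phase, and a barrier is counted from the separated molecules. Turning to the two barriers, the blind forecast that the chloro member would have the lower barrier does not hold: the barrier in electronic energy above the separated molecules at ωB97M-V/def2-TZVP//B3LYP-D3(BJ)/def2-SVP in the gas phase for the fluoro member, 9.9 kcal/mol, is lower than that for the chloro member, 15.4 kcal/mol. The blind forecast of 2.0 kcal/mol for the gap by which the chloro member would lie below the other, both barriers taken in electronic energy above the separated molecules at ωB97M-V/def2-TZVP//B3LYP-D3(BJ)/def2-SVP in the gas phase, came out 7.5 kcal/mol too large. From one member to the other, the barrier in electronic energy above the separated molecules at ωB97M-V/def2-TZVP//B3LYP-D3(BJ)/def2-SVP in the gas phase of the chloro member lies 5.5 kcal/mol above that of the fluoro member. A second pair of barriers stands beside these, and the barrier in electronic energy above the separated molecules at B3LYP-D3(BJ)/def2-SVP in the gas phase for the chloro member, 8.5 kcal/mol, is higher than that for the fluoro member, 3.9 kcal/mol.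

What do the two transition states look like, bond by bond? Bond orders are Wiberg bond orders in the IAO basis and charges are IAO charges, at B3LYP-D3(BJ)/def2-SVP. The halogen stands on C5, and the new bond at that carbon is C5-C7. The two members are about the same in the share of its change in bond order that C5-C7 has made and the charge on C7, all at the transition state. The other new bond is C2-O9. For this bond, the share of its change in bond order that C2-O9 has made at the transition state of the chloro member, 55%, is larger than that at the transition state of the fluoro member, 43%. Within the chloro member, C2-O9 is further along than C5-C7 at the transition state of the chloro member. The fluoro member has its own answer: at the transition state of the fluoro member, C2-O9 is further along than C5-C7. The transition state is early in both members.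

The charges on the reacting atoms come next. Beginning with the atom that bears the halogen, the charge on C5 at the transition state of the chloro member, -0.35 e, is more negative than that at the transition state of the fluoro member, -0.05 e. On the two atoms of the other new bond, the charge on C2 at the transition state of the fluoro member, 0.40 e, is more negative than that at the transition state of the chloro member, 0.43 e, and the charge on O9 at the transition state of the fluoro member, -0.34 e, is more negative than that at the transition state of the chloro member, -0.31 e. At the end of the step, with the ring closed, the reaction energy in electronic energy between the separate, relaxed molecules of the two sides at ωB97M-V/def2-TZVP//B3LYP-D3(BJ)/def2-SVP in the gas phase for the fluoro member, -40.3 kcal/mol, is lower than that for the chloro member, -33.3 kcal/mol.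

Does the share of change in C2-O9 at the transition state go along with the barrier here?

In this pair the lower barrier in electronic energy above the separated molecules at ωB97M-V/def2-TZVP//B3LYP-D3(BJ)/def2-SVP in the gas phase goes with the smaller share of its change in bond order that C2-O9 has made at the transition state.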